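The bonds to be made and those to be reduced in order stand in the labelled reaction `O=C[C:4]#[N+:9][S-:2].O=C(C1CC1)[CH:7]=[CH2:5]>>O=C[C:4]1=[N:9][S:2][C@H:7](C(=O)C2CC2)[CH2:5]1`: C4-C5 and S2-C7 are the new bonds, C4-N9 and C5-C7 are the two multiple bonds reduced in order, and no bond breaks outright. As drawn, from left to right, this step is a 1,3-dipolar cycloaddition of a nitrile sulfide to an alkene.

The nitrile sulfide, `O=C[C:4]#[N+:9][S-:2]`, offers an open chain of three reacting atoms: C4, N9 and S2. C4 is joined to N9 by a triple bond. N9 bears the formal positive charge, and S2, at the end of the chain, bears the formal negative charge. C4 carries a formyl group as its other substituent and has no hydrogen, while N9 and S2 carry no substituent at all. The alkene, `O=C(C1CC1)[CH:7]=[CH2:5]`, is cyclopropyl vinyl ketone. Its double bond joins C5, a terminal methylene end, to C7, which carries one hydrogen and the ketone carbonyl group. The carbonyl carbon next to C7 bears the cyclopropyl ring on its other side.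

The product is `O=C[C:4]1=[N:9][S:2][C@H:7](C(=O)C2CC2)[CH2:5]1`. Its new ring has five members. Read around that ring, the atoms run C4, N9, S2, C7, C5 and back to C4. C4-C5 forms between the carbon bearing the formyl group and the methylene end. S2-C7 forms between the sulfur and the carbon bearing the ketone. C4-N9 drops to a double bond, and C5-C7 drops to a single bond. N9 stays attached to S2, and the formal charges on these two atoms are gone in the product as drawn. S2 now has N9 and C7 as its neighbours. C4 keeps its formyl group, and C7 keeps its hydrogen and its ketone. C7 is drawn as a stereocentre, with hydrogen, S2, C5 and the carbonyl carbon as its four different neighbours. C5 remains a methylene group, now a ring member that lies between the two ring carbons carrying carbonyl groups.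

A bond's progress is the share made of its change in Wiberg bond order from end to end of the path; the energies, electronic, in the gas phase, at B3LYP-D3(BJ)/def2-SVP, count from the complex of the two partners. This step's barrier is 6.1 kcal/mol and its reaction energy -41.0 kcal/mol. At the saddle point C4-C5 measures 2.27 Å (bond order 0.23) and S2-C7 measures 3.02 Å (bond order 0.13). On the mean the two forming bonds have come 18% of their way at the saddle point; the 410 steps of its class computed alike show a median of 27%, eight of ten between 22% and 32%: this step lies under the lower end of that span. Up to a reaction energy of -33.6 kcal/mol, their median, these steps make up the more downhill half, with saddle points at a median of 26%; the other half at 29%: in this class the bonds have come less far at the saddle points of the more downhill steps; this step is of the more downhill half. Beside two other classes computed alike, from the most downhill on, each with its median reaction energy and the median of how far the bonds have come at its saddle points: this step's own class, 410 steps: -33.6 kcal/mol, 27%; 43 steps of the kind a 4 pi electrocyclic ring closure of a pentadienyl cation: -19.5 kcal/mol, 29%; 45 steps of the kind a loss of dihydrogen from a cyclohexa-1,4-diene to an arene: -3.4 kcal/mol, 47%. Within 5 points of the median of this step's class: there lie eight of ten or more of its steps, and so much a next step of the class has to allow for; less far the more downhill that next step is. For steps of this kind the more reliable ωB97M-V/def2-TZVP puts the reaction energy about 10 kcal/mol lower than B3LYP-D3(BJ)/def2-SVP does, which would make it about -51 kcal/mol for this step. At ωB97M-V/def2-TZVP the median reaction energy for this step's class would be about -44 kcal/mol in place of -33.6 kcal/mol.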